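`O=[c:9]1[o:7][c:6](-c2cccc(-c3ccccn3)c2)[n:2][s:1]1`

How high is the barrier of this step, when I keep meeting several numbers for one saddle point?

Let us start with the drawing and leave the numbers aside for a moment. The reactant holds a five-membered ring. Sulfur S1 is bonded to the carbonyl carbon C9 and to nitrogen N2. C9 also bears the ring oxygen O7, and O7 is bonded to C6. C6 is bonded to N2 and carries the aryl group, a benzene ring that bears a pyridine ring. Here is the step: `O=[c:9]1[o:7][c:6](-c2cccc(-c3ccccn3)c2)[n:2][s:1]1>>O=[C:9]=[O:7].c1ccc(-c2cccc([C:6]#[N+:2][S-:1])c2)nc1`

As drawn, from left to right, this step is a loss of carbon dioxide from a 1,3,4-oxathiazol-2-one to a nitrile sulfide.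

Reading the two sides, C6-O7 breaks and S1-C9 breaks. C9-O7 rises to a double bond. C6-N2 is drawn as a triple bond on the product side. That leaves three things open. How high does the saddle point between these two ends stand? Does that height stay the same when the kind of energy changes? And from which point is it counted?

What follows is electronic energy at ωB97M-V/def2-TZVP on geometries from B3LYP-D3(BJ)/def2-SVP in the gas phase wherever nothing else is named, with each barrier counted from the reactant at its lowest located minimum. On that footing, the step faces a 41.3 kcal/mol barrier in electronic energy above the reactant at its lowest located minimum at ωB97M-V/def2-TZVP//B3LYP-D3(BJ)/def2-SVP in the gas phase.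

Now let us go through the kinds of energy one at a time, starting from that bare electronic value. Zero-point energy is the vibrational energy that a molecule keeps even in its lowest vibrational state. With it in the count, the step shows a 39.2 kcal/mol barrier in electronic energy with zero-point energy above the reactant at its lowest located minimum at ωB97M-V/def2-TZVP//B3LYP-D3(BJ)/def2-SVP in the gas phase. Seen as a shift, going from electronic energy to electronic energy with zero-point energy at B3LYP-D3(BJ)/def2-SVP in the gas phase lowers the barrier, counted from the reactant at its lowest located minimum, by 2.1 kcal/mol.

Enthalpy is the next kind, and here the step shows a 39.8 kcal/mol barrier in enthalpy above the reactant at its lowest located minimum at ωB97M-V/def2-TZVP//B3LYP-D3(BJ)/def2-SVP in the gas phase.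

Free energy in the harmonic treatment comes to a 37.9 kcal/mol barrier in free energy (harmonic, 1 atm) above the reactant at its lowest located minimum at ωB97M-V/def2-TZVP//B3LYP-D3(BJ)/def2-SVP in the gas phase. As a shift, going from electronic energy to free energy (harmonic, 1 atm) at B3LYP-D3(BJ)/def2-SVP in the gas phase lowers the barrier, counted from the reactant at its lowest located minimum, by 3.4 kcal/mol.

The treatment of low modes is the next choice, and with it the step shows a 38.4 kcal/mol barrier in free energy (low modes after Grimme, 1 atm) above the reactant at its lowest located minimum at ωB97M-V/def2-TZVP//B3LYP-D3(BJ)/def2-SVP in the gas phase.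

The standard state comes after that. The harmonic treatment then gives a 37.9 kcal/mol barrier in free energy (harmonic, 1 M) above the reactant at its lowest located minimum at ωB97M-V/def2-TZVP//B3LYP-D3(BJ)/def2-SVP in the gas phase, and the treatment after Grimme gives a 38.4 kcal/mol barrier in free energy (low modes after Grimme, 1 M) above the reactant at its lowest located minimum at ωB97M-V/def2-TZVP//B3LYP-D3(BJ)/def2-SVP in the gas phase.

Now for the starting point of the count. This step has one reactant. From a second zero, the step shows a 40.7 kcal/mol barrier in electronic energy above the minimum at the reactant end of the path at ωB97M-V/def2-TZVP//B3LYP-D3(BJ)/def2-SVP in the gas phase.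

That leaves the question of where the step leads.

The step has an 8.2 kcal/mol reaction energy in electronic energy between the minima at the two ends of the path at B3LYP-D3(BJ)/def2-SVP in the gas phase.

The step also has a 16.9 kcal/mol reaction energy in electronic energy between the minima at the two ends of the path at ωB97M-V/def2-TZVP//B3LYP-D3(BJ)/def2-SVP in the gas phase.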